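At the reactant end of the path, before any bond has started to change, the atoms stand as on the left of this reaction: `CC(C)c1cc[c:7]([N:4]=[N+:1]=[N-:8])[n:6]c1>>CC(C)c1cc[c:7]2[n:4][n:1][n:8][n:6]2c1`. The step drawn here, read from left to right, is an azide-tetrazole ring closure.

The reactant is a pyridine with two substituents, an azide group and an isopropyl group. Its six-membered ring holds one nitrogen atom and five carbon atoms. The ring nitrogen is N6, and its neighbour C7 carries the azide group through N4. The azide chain runs from N4 through N1 to N8, the terminal atom. As drawn, N1 bears a formal positive charge and N8 a formal negative charge, while N4 and N6 bear no formal charge. C7 has three bonded neighbours: N6, N4 and a ring carbon that bears a hydrogen. N6 has two bonded neighbours: C7 and a second ring carbon that bears a hydrogen. That second ring carbon is joined to the carbon with the isopropyl group, and this carbon stands across the ring from C7. The azide group is thus the substituent on a reacting atom, and the isopropyl group sits on a ring carbon one atom removed from N6.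

The new bond links the two ends of a short loop: N6-N8 forms between the ring nitrogen and the terminal nitrogen of the azide group. C7-N4, a single bond on the left, gains double-bond character. N1-N8 remains a link between these two nitrogens in the product. No bond is broken in the drawn reaction, and every atom of the azide group keeps its neighbours in the chain. The product is a bicycle that bears no formal charge. Its new five-membered ring holds four nitrogen atoms and one carbon atom, and it is fused to the six-membered ring. The atoms of the new ring are C7, N4, N1, N8 and N6. N6 now has three bonded neighbours, and both C7 and N6 belong to both rings. The isopropyl group stands on the same ring carbon at both ends of the path.

At B3LYP-D3(BJ)/def2-SVP in the gas phase: electronic energies, counted from the minimum at the reactant end of the path; a bond's progress is the share made of its change in Wiberg bond order between the path's two ends. 20.3 kcal/mol is the barrier, +0.4 kcal/mol the reaction energy. At the saddle point N6-N8 measures 1.99 Å (bond order 0.44). 36%: so far the forming bond has come at the saddle point; over 382 steps of the class, computed alike, the median is 36%, and the middle eight tenths run from 23% to 39%: this step lies inside that span. Of these steps the half with a reaction energy of +0.9 kcal/mol or under has its saddle points at a median of 25%, the other half at 38%: in this class the bonds have come less far at the saddle points of the steps with the lower reaction energies; this step is of the half with the lower reaction energies. Beside two other classes computed alike, from the most downhill on, each with its median reaction energy and the median of how far the bonds have come at its saddle points: a 1,3-dipolar cycloaddition of a sulfine (a thiocarbonyl oxide) to an alkyne, 405 steps: -57.5 kcal/mol, 30%; a rearrangement of an isocyanide to a nitrile, 195 steps: -19.3 kcal/mol, 61%; this step's class, 382 steps: +0.9 kcal/mol, 36%. On the same geometries the more reliable ωB97M-V/def2-TZVP gives this step a reaction energy of -5.6 kcal/mol. In electronic energy the step is therefore downhill, not uphill. At ωB97M-V/def2-TZVP the median reaction energy for this step's class would be about -5 kcal/mol in place of +0.9 kcal/mol, so over half of the steps counted for it are downhill, not uphill. At ωB97M-V/def2-TZVP the median reaction energy for the 1,3-dipolar cycloaddition of a sulfine to an alkyne would be about -50 kcal/mol in place of -57.5 kcal/mol.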